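Notes for later. At the reactant end every bond stands as drawn, so start there: `c1ccc(C[C:5]2=[CH:3][CH2:8]S[CH2:1]2)cc1>>c1ccc(C[c:5]2[cH:3][cH:8]s[cH:1]2)cc1.[H][H]`. The reactant `[CH:3]1=[C:5](Cc2ccccc2)[CH2:1]S[CH2:8]1` is a five-membered ring of one sulfur and four carbons. Walk round it from the sulfur: C1, then C5, then C3, then C8, and back to the sulfur. C1 and C8 are the two ring carbons bonded to the sulfur, and each of them carries two hydrogens. H1 is one of the pair on C1, and H8 is one of the pair on C8. C5 holds the benzyl group. The ring double bond runs from C5 to C3, so C3 carries one hydrogen. The phenyl ring of the benzyl group carries no labels.

As drawn, from left to right, this step is a loss of dihydrogen from a five-membered ring (a 1,4-elimination across the ring).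

The products are `c1ccc(C[c:5]2[cH:3][cH:8]s[cH:1]2)cc1` and `[H][H]`. H1-C1 breaks, C8-H8 breaks and H1-H8 forms, so two bonds break and one forms, and H1 and H8 leave the ring as one molecule. In the drawn product ring, C1 and C8 each keep one hydrogen. On the carbon skeleton, C1-C5 rises to a double bond, C3-C8 rises to a double bond, and C5-C3 drops to a single bond. The benzyl group stays on C5, and the sulfur stays bonded to C1 and C8.

Two conventions, set down once. The level is B3LYP-D3(BJ)/def2-SVP in the gas phase, the energies are given in electronic energy and a barrier is counted from the minimum at the reactant end of the path, unless something else is named. The charges are IAO charges and the bond orders are of Wiberg's kind, in the IAO basis.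

Now along the path, from the reactant end toward the product end. The atoms to keep in view are H1 and H8, on C1 and C8. Where does the transition state lie? 36% of the stretch of the path in which the bonds change lies before the transition state. How high does it stand? For this saddle point the calculation gives a barrier of 61.0 kcal/mol at B3LYP-D3(BJ)/def2-SVP in the gas phase, in electronic energy, above the minimum at the reactant end of the path. Right beside it comes a barrier of 64.0 kcal/mol at ωB97M-V/def2-TZVP//B3LYP-D3(BJ)/def2-SVP in the gas phase, in electronic energy, above the minimum at the reactant end of the path.

How far have the changing bonds moved by then? The three forming and breaking bonds have made 50% of their change in bond order at the transition state, on average: by that measure (under 40% early, over 60% late) it is central; where it lies on the way, in per cent of the stretch, is another measure. Do H1-C1 and C8-H8 change one after the other, or side by side? Along the path C8-H8 and H1-C1 change together. Which of the two has come further at the transition state? C8-H8 and H1-C1 are about equally far along at the transition state. Along the path the bonds change in one stage.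

Keep an eye on H1-H8, H1-C1 and C8-H8: at 51% of the stretch of the path in which the bonds change, the electronic energy at B3LYP-D3(BJ)/def2-SVP in the gas phase is 57.3 kcal/mol above the minimum at the reactant end of the path, with H1-H8 at 0.89 Å (bond order 0.68), H1-C1 at 1.70 Å (0.25), C8-H8 at 1.71 Å (0.24). The same three bonds once more, with H1-H8 as the one to read: at 98% of that stretch the energy is 35.9 kcal/mol, with H1-H8 at 0.77 Å (bond order 0.93), H1-C1 at 2.13 Å (0.05), C8-H8 at 2.15 Å (0.04). At 98% of that stretch the path is not yet at its end: the energy there lies 20.7 kcal/mol above the minimum at the product end of the path. The step comes out with a 15.2 kcal/mol reaction energy at B3LYP-D3(BJ)/def2-SVP in the gas phase, in electronic energy, between the minima at the two ends of the path.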